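`C[C:5]([O:6][CH2:8][C:4](c1cccc(Cl)c1)=[CH2:3])=[S:2]`

The ring of atoms in which the bonds change has six members, S2, C5, O6, C8, C4 and C3, and the reaction as drawn is `C[C:5]([O:6][CH2:8][C:4](c1cccc(Cl)c1)=[CH2:3])=[S:2]>>C[C:5](=[O:6])[S:2][CH2:3][C:4](c1cccc(Cl)c1)=[CH2:8]`. As drawn, from left to right, this step is a [3,3] rearrangement of an O-allylic thiono compound to the S-allylic thiolo compound, drawn as one step. The reactant `[CH2:3]=[C:4]([CH2:8][O:6][C:5](C)=[S:2])c1cccc(Cl)c1` is a thiono ester: sulfur S2 is doubly bonded to C5, and oxygen O6 joins C5 to the allylic methylene carbon C8. In the same molecule, C4 is doubly bonded to the terminal methylene carbon C3. The product `[CH2:8]=[C:4]([CH2:3][S:2][C:5](C)=[O:6])c1cccc(Cl)c1` is the thiolo ester, an isomer of the reactant, and in it C8 is the terminal methylene carbon. On the product side, the new bond S2-C3 joins sulfur to the carbon that was terminal in the reactant. The bond O6-C8 is gone, and oxygen is attached to no allylic carbon. At the carbonyl end of the ring, C5-O6 rises to a double bond and S2-C5 drops to a single bond. At the allylic end, C8-C4 rises to a double bond and C4-C3 drops to a single bond. Beyond the ring, C5 carries a methyl group. C4 carries a phenyl ring, and the chlorine on that ring stands meta to the carbon bonded to C4.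

Each reaction energy is the difference between the reactant and the product, each at its lowest located minimum: what the product side has, less what the reactant side has; the level is B3LYP-D3(BJ)/def2-SVP in the gas phase, for geometries and harmonic frequencies too; the class is one in which one molecule becomes another. A correction of -0.8 kcal/mol leads from this step's reaction energy of -13.4 kcal/mol in electronic energy to -14.2 kcal/mol with zero-point energy. With the count of molecules unchanged no vibration is won from free motion or lost to it; each vibration holds zero-point energy even at absolute zero, and the correction comes from how stiff the vibrations are on either side. Across all classes, over 14,077 computed steps in which one molecule becomes another (none larger than 26 non-hydrogen atoms), 0.0 kcal/mol is the median correction, and from -0.9 kcal/mol to +1.8 kcal/mol lie four in five; for a step whose class is not counted, that gives: the electronic reaction energy as it stands, margin 1.8 kcal/mol. Set apart as this class, 344 counted steps show a median correction of -0.8 kcal/mol, with -1.0 kcal/mol to -0.7 kcal/mol for four in five; the step told here stands inside that range. The class's rule gives a further step's reaction energy with zero-point energy as its electronic reaction energy less 0.8 kcal/mol, give or take 0.2 kcal/mol (how far that range reaches from its median); what the margin covers is the correction's spread, not the error of a reaction energy. Worked on this step, the rule by the count of molecules keeps -13.4 kcal/mol; computed: -14.2 kcal/mol; 0.8 kcal/mol apart, inside the count's margin of 1.8 kcal/mol. With the class's median, -13.4 kcal/mol less 0.8 kcal/mol, the estimate for this step, -14.2 kcal/mol, meets the computed value to the tenth; on this step the class's rule is the closer of the two.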